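Which bonds does this step make and break, and what stands at its reacting atoms? In `CCC(=O)C(C)(C)[C:3]#[CH:2].C[S:9][OH:5]>>CCC(=O)C(C)(C)/[CH:3]=[CH:2]/[S@:9](C)=[O:5]`, C2 is the terminal carbon of the alkyne and carries one hydrogen, while C3 is bonded to a carbon bearing two methyl groups and the carbonyl carbon of a ketone, whose other side is an ethyl group. In the sulfenic acid, S9 carries a methyl group and O5, and O5 carries H5. As drawn, from left to right, this step is a syn addition of a sulfenic acid to an alkyne over five centres, giving the vinyl sulfoxide.

The product is a single molecule: the same ethyl ketone, now with a vinyl sulfoxide on the carbon bearing the two methyl groups. Two bonds are new on the product side, C3-H5 and C2-S9. The bond that is gone is O5-H5, as H5 passes from O5 to C3. C3-C2, a triple bond in the alkyne, is drawn as a double bond in the product. There C3 carries the former H5 and the carbon with the two methyl groups, and C2 carries S9 and one hydrogen. S9 is bonded to its methyl group, C2 and O5, and the sulfur-oxygen bond, single in the acid, is drawn double. Across C3-C2, the product is drawn with S9 and H5 on the same side.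

The energies are electronic, in the gas phase; both levels are run on one set of geometries, from B3LYP-D3(BJ)/def2-SVP; a reaction energy is the difference between the separate, relaxed molecules of the two sides. At B3LYP-D3(BJ)/def2-SVP this step's reaction energy is -25.5 kcal/mol; at ωB97M-V/def2-TZVP it is -30.4 kcal/mol, a shift of -4.9 kcal/mol. Over 289 counted steps of this class, the median shift is -4.4 kcal/mol and eight of ten fall between -5.1 kcal/mol and -2.8 kcal/mol; among those counted, this step lies inside that span. On a further step of the class, its reaction energy at B3LYP-D3(BJ)/def2-SVP less 4.4 kcal/mol stands for the one at ωB97M-V/def2-TZVP, give or take 1.6 kcal/mol (how far the span above reaches from its median); that margin is on the change of level alone. Worked on this step, -25.5 kcal/mol less 4.4 kcal/mol makes -29.9 kcal/mol, against -30.4 kcal/mol at ωB97M-V/def2-TZVP; the difference, 0.5 kcal/mol, is inside the margin.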